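Start with what the drawings show. The diene `Cl/[CH:5]=[CH:6]/[CH:9]=[CH2:8]` carries a chlorine atom on C5, one end of its four-carbon chain, while the other end, C8, is a plain methylene group. The inner carbons C6 and C9 bear only hydrogen. The partner `O=C1OC(=O)[CH:4]=[CH:3]1` is a five-membered cyclic anhydride whose ring double bond joins C3 and C4, and each of these two carbons sits next to a carbonyl group. The anhydride is symmetric as drawn, so there is no question of which of its carbons meets which end of the diene.

Two bonds form, C8-C3 and C5-C4. Along with them, C8-C9 drops to a single bond, C6-C5 drops to a single bond, C3-C4 drops to a single bond, and C9-C6 rises to a double bond. The outcome is a cyclohexene fused to the anhydride ring, with the chlorine on the carbon next to the ring fusion. In both cases the reacting atoms form a ring of six atoms at the transition state.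

The fork lies in the bonds' arrangement in space, and the list of bonds is common to both paths. The endo path leads to `O=C1OC(=O)[C@H]2CC=C[C@@H](Cl)[C@@H]12`, and the exo path leads to `O=C1OC(=O)[C@@H]2CC=C[C@@H](Cl)[C@H]12`. The two products differ in the configuration at the two ring-fusion carbons relative to the carbon that holds chlorine. Three questions are open. How do the two new bonds stand at each transition state? How high is each barrier? Do the two products differ in energy?

Take the endo path to its saddle point. In the optimised structure, C8-C3 at the endo transition state, 2.15 Å, is shorter than C5-C4, 2.33 Å. The exo saddle point is next, and there C8-C3 at the exo transition state, 2.18 Å, is shorter than C5-C4, 2.34 Å. As to where these structures lie between the two sides of the reaction, the transition state is early in both paths.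

Now the energies need a convention: unless something else is named, an energy here is an electronic energy at ωB97M-V/def2-TZVP on geometries from B3LYP-D3(BJ)/def2-SVP in the gas phase, and a barrier is counted from the separated molecules. With the free diene and the free anhydride as the common zero for both paths, the calculation finds that from the exo path to the endo path the barrier in electronic energy above the separated molecules at ωB97M-V/def2-TZVP//B3LYP-D3(BJ)/def2-SVP in the gas phase goes down by 2.3 kcal/mol, from 16.3 kcal/mol to 14.0 kcal/mol. On that basis, the endo path is favoured over the exo path, of the paths computed.

What sets the two transition states apart? A word on definitions for this part: charges are IAO charges and bond orders are Wiberg bond orders in the IAO basis, at B3LYP-D3(BJ)/def2-SVP. Putting the geometries and charges side by side, the two paths are about the same in the C8-C3 distance, the C5-C4 distance, the charge on C8, the charge on C5, the charge on C3 and the charge on C4, all at the transition state. Is the difference one of product energy? For the two cycloadducts, the reaction energy in electronic energy between the separate, relaxed molecules of the two sides at ωB97M-V/def2-TZVP//B3LYP-D3(BJ)/def2-SVP in the gas phase on the exo path, -45.2 kcal/mol, and that on the endo path, -45.3 kcal/mol, are about the same.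

One more check is the pair of barriers taken directly at the method used for the geometries, where the barrier in electronic energy above the separated molecules at B3LYP-D3(BJ)/def2-SVP in the gas phase on the exo path, 9.1 kcal/mol, is higher than that on the endo path, 6.7 kcal/mol.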